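`[CH:1]#[N+:4][CH2-:5].C[C:6](C=O)=[CH2:8]>>C[C@:6]1(C=O)[CH2:5][N:4]=[CH:1][CH2:8]1`

`[CH:1]#[N+:4][CH2-:5].C[C:6]([N+](=O)[O-])=[CH2:8]>>C[C@:6]1([N+](=O)[O-])[CH2:5][N:4]=[CH:1][CH2:8]1`

The two reactions shown share their class: either one, taken from left to right as drawn, is a 1,3-dipolar cycloaddition of a nitrile ylide to an alkene.

The formyl member and the nitro member share the same nitrile ylide, with C1 at its triple-bonded end, N4 in the middle and C5 at its methylene end. On the left-hand side of each, that ylide stands beside an alkene whose end carbon is C8; the other alkene carbon, C6, bears a methyl group and one further group. On the right-hand side of each stands a single molecule, a five-membered ring holding a carbon-nitrogen double bond. Two bonds are new there: C1-C8 and C5-C6. No bond is gone outright: C8-C6 drops to a single bond, and the ylide's triple bond becomes the ring double bond. The one changed group is the further group on C6: formyl in the formyl member, nitro in the nitro member. On both sides it sits directly on C6, an atom whose bonds change.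

Two reaction energies within 1.0 kcal/mol of each other are too close to call; otherwise the more negative one is named as the lower; neither the kind of energy nor the level changes: each number is an electronic reaction energy at B3LYP-D3(BJ)/def2-SVP; the four numbers rest on the structures optimised in the gas phase; one definition serves both members: right-hand side less left-hand side, taken between the separate, relaxed molecules of the two sides.

In the gas phase the formyl member shows a reaction energy of -65.7 kcal/mol, the nitro member one of -71.1 kcal/mol: a difference of 5.4 kcal/mol, and the nitro member lies lower.

The reaction energies in a conductor-like polarizable continuum model of toluene are -65.6 kcal/mol (the formyl member) and -70.9 kcal/mol (the nitro member); the two differ by 5.3 kcal/mol, with the nitro member the lower.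

The nitro member's reaction energy less the formyl member's equals the energy of an exchange on paper, in which the nitro member's reaction runs forwards and the formyl member's backwards.

The shifts from the gas phase to the conductor-like model of toluene are +0.1 kcal/mol (the formyl member) and +0.2 kcal/mol (the nitro member); with its sign, the difference is -5.4 kcal/mol before and -5.3 kcal/mol after the change, 0.1 kcal/mol apart.

For 328 counted pairs from 315 reactions of the class, 0.2 kcal/mol is the median size of a difference's change, 0.3 kcal/mol that of a reaction energy's shift; in eight pairs out of ten the change is 0.3 kcal/mol or less; for the 225 pairs that can be ranked in the gas phase, the ranking in the conductor-like model of toluene is the same in 220, reversed in none and too close to call in 5; this pair is one of the pairs counted for the class.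

Looking ahead to the next pair of this class, take the difference in the conductor-like model of toluene to be its value in the gas phase: within 0.3 kcal/mol of that value eight times out of ten; in 220 of the 225 ranked pairs the lower member stays the same; a difference changes by 0.2 kcal/mol in the median, a reaction energy on its own shifts by 0.3 kcal/mol: more, though not twice as much; the counts compare one setting with the other and give no verdict on the continuum model.

Held against that rule, this pair's difference changes by 0.1 kcal/mol, within the rule's 0.3 kcal/mol; and the nitro member keeps the lower reaction energy from the gas phase to the conductor-like model of toluene.

How often such an estimate holds was counted on some computed cases of the class; for further cases it may hold less often.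

With the geometries unchanged, a better level, ωB97M-V/def2-TZVP, gives gas-phase reaction energies of -72.7 kcal/mol for the formyl member and -77.6 kcal/mol for the nitro member.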